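Which bonds change in this step, and how does its computed barrier stand within its class? In `FC(F)[C:7]#[N+:3][S-:1]` a difluoromethyl group sits on C7, N3 is the neighbour of C7 on the other side, and S1 ends the chain; N3 bears the formal positive charge and S1 the formal negative one. In `CS[CH:9]=[CH2:6]` a methylsulfanyl group sits on C9, and C6 is the methylene end of the double bond. The reaction as drawn is `FC(F)[C:7]#[N+:3][S-:1].CS[CH:9]=[CH2:6]>>CS[C@@H:9]1[C:7](C(F)F)=[N:3][S:1][CH2:6]1`. As drawn, from left to right, this step is a 1,3-dipolar cycloaddition of a nitrile sulfide to an alkene. Two bonds form. The new bond C7-C9 joins the carbon bearing the difluoromethyl group to the alkene carbon bearing the methylsulfanyl group. The new bond S1-C6 joins the terminal sulfur to the methylene end. The triple bond C7-N3 becomes a double bond, and C9-C6 drops to a single bond. The product `CS[C@@H:9]1[C:7](C(F)F)=[N:3][S:1][CH2:6]1` is a five-membered ring of C9, C7, N3, S1 and C6, and it carries no formal charges. C9 bears one hydrogen in the product and is drawn as a stereocentre. A solvent model enters by single points alone, on the geometries optimised in the gas phase; the level is B3LYP-D3(BJ)/def2-SVP throughout, and the kind of energy is electronic; every barrier is taken from the separated molecules. In the gas phase this step's barrier is 2.1 kcal/mol; in a conductor-like polarizable continuum model of toluene it is 3.5 kcal/mol, a shift of +1.4 kcal/mol with the change of medium. Among the steps counted for the class, 570 in all, this change of medium moves the barrier by +1.4 kcal/mol in the median; +0.9 kcal/mol to +2.3 kcal/mol covers eight of ten steps; this step belongs to those counted and lies within that span. Should a further step of the class come up, the estimate of the barrier in the conductor-like model of toluene is the value in the gas phase plus 1.4 kcal/mol, the margin being 0.9 kcal/mol, the farthest that the span runs from its median; the margin speaks of the shift alone and leaves open whether the continuum model is right; the margin of this class is larger than half of its median shift (0.9 kcal/mol against 1.4 kcal/mol): in eight of ten counted steps the barrier shifts the same way, by +0.9 kcal/mol at one end and +2.3 kcal/mol at the other. For the step at hand, 2.1 kcal/mol plus 1.4 kcal/mol gives 3.5 kcal/mol, the very value computed in the conductor-like model of toluene, to the tenth; without the 1.4 kcal/mol of the rule the gap is 1.4 kcal/mol.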